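`O=c1o[cH:5][cH:3][c:6](-c2ccccc2)[cH:2]1.[CH:8]#[CH:4]`

What does a trifluoromethyl group in place of the hydrogen on C8 of the alkyne do to the barrier and to the transition state of the reaction `O=c1o[cH:5][cH:3][c:6](-c2ccccc2)[cH:2]1.[CH:8]#[CH:4]>>O=C1O[C@@H:5]2[CH:3]=[C:6](c3ccccc3)[C@H:2]1[CH:8]=[CH:4]2`?

In `O=c1o[cH:5][cH:3][c:6](-c2ccccc2)[cH:2]1` the atom C2 is bonded to the lactone carbonyl carbon and to C6, and C6 bears the phenyl group. C5 is bonded to the ring oxygen and to C3. Each carbon of the alkyne `[CH:8]#[CH:4]` carries a hydrogen, and this is the hydrogen member. In the trifluoromethyl member the alkyne is `FC(F)(F)[C:8]#[CH:4]`, with the new group on C8 and a hydrogen on C4. The pyranone is unchanged.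

Two new bonds form, C2-C8 and C5-C4. The one change therefore stands directly on an atom of a forming bond. Within the ring, C6-C3 rises to a double bond, while C3-C5 and C2-C6 drop to a single bond, and in the alkyne C4-C8 drops from a triple to a double bond.

The forecaster judged the plain alkyne to have a high-lying unoccupied orbital. It thought that the diene was only moderately electron poor. The trifluoromethyl group would pull the unoccupied orbital of the alkyne down through inductive withdrawal. The forecaster reasoned that the occupied orbital of the diene should then find a better partner, and that this interaction should be the main one here. It concluded that the trifluoromethyl member should have the lower barrier, and it guessed the size of the gap too.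

What follows is electronic energy at ωB97M-V/def2-TZVP on geometries from B3LYP-D3(BJ)/def2-SVP in the gas phase wherever nothing else is named, with each barrier counted from the separated molecules. The blind forecast that the trifluoromethyl member would have the lower barrier holds: the barrier in electronic energy above the separated molecules at ωB97M-V/def2-TZVP//B3LYP-D3(BJ)/def2-SVP in the gas phase for the trifluoromethyl member, 19.8 kcal/mol, is lower than that for the hydrogen member, 23.1 kcal/mol. Now the size of the gap. The blind forecast of 3.0 kcal/mol for the gap by which the trifluoromethyl member would lie below the other, both barriers taken in electronic energy above the separated molecules at ωB97M-V/def2-TZVP//B3LYP-D3(BJ)/def2-SVP in the gas phase, came out 0.3 kcal/mol too small, which counts as a hit. In the calculation, the barrier in electronic energy above the separated molecules at ωB97M-V/def2-TZVP//B3LYP-D3(BJ)/def2-SVP in the gas phase of the trifluoromethyl member lies 3.3 kcal/mol below that of the hydrogen member.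

The next question is the transition state of each member. By bond order is meant the Wiberg bond order in the IAO basis, at B3LYP-D3(BJ)/def2-SVP. The bond to ask about is C2-C8, which joins the changed carbon to the pyranone, and then C5-C4 at the other end of the diene. C5-C4 and C2-C8 are about equally far along at the transition state of the hydrogen member, and at the transition state of the trifluoromethyl member, C2-C8 and C5-C4 are about equally far along. Between the members, the two members are about the same in the mean share of their change in bond order that the two forming bonds have made, the share of its change in bond order that C2-C8 has made, the share of its change in bond order that C5-C4 has made and the synchronicity, all at the transition state. As to the position on the path, the transition state is early in both members.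

Both paths end in a bicyclic lactone, `O=C1O[C@H]2C=C[C@@H]1C(c1ccccc1)=C2` for the hydrogen member and `O=C1O[C@@H]2C=C(c3ccccc3)[C@H]1C(C(F)(F)F)=C2` for the trifluoromethyl member. For this end of the path, the reaction energy in electronic energy between the separate, relaxed molecules of the two sides at ωB97M-V/def2-TZVP//B3LYP-D3(BJ)/def2-SVP in the gas phase for the hydrogen member, -40.1 kcal/mol, is higher than that for the trifluoromethyl member, -46.4 kcal/mol. With the method that supplied the geometries, the barrier in electronic energy above the separated molecules at B3LYP-D3(BJ)/def2-SVP in the gas phase for the trifluoromethyl member, 15.1 kcal/mol, is lower than that for the hydrogen member, 18.9 kcal/mol.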